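`C=[C:3]([CH:5]=O)/[CH:1]=[N:7]/N`

Which bonds have to be made and broken here, C5-C1 and C3-N7 on the one side and C3-C5 on the other, and how far does the barrier of such a step differ between two kinds of calculation?

The reaction as drawn is `C=[C:3]([CH:5]=O)/[CH:1]=[N:7]/N>>C=[C:3]1[N:7](N)[CH:1]1[CH:5]=O`. Sorted by what happens to the bonds, this step stands with steps that start from one molecule, from a public data set, recomputed alike, in which likewise a carbon-carbon bond forms, a carbon-nitrogen bond forms, a carbon-carbon bond breaks and a carbon-nitrogen double bond becomes a single bond. Of a structure only the changing bonds, and which of them have an atom in common, decide on membership; 10 non-hydrogen atoms is the largest member's size.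

The reactant is a hydrazone. C3 carries a terminal methylene group through a double bond, a formyl group through C5, and C1 through a single bond. C1 bears one hydrogen and is double-bonded to N7, and N7 carries an amino group. In the step C3-C5 breaks, and the formyl carbon C5 attaches to C1 in the new bond C5-C1. C3-N7 forms across the chain, and C1-N7 drops to a single bond. The product is an aziridine, a three-membered ring of C1, C3 and N7. C1 now bears the formyl group and its hydrogen, C3 bears an exocyclic methylene group, and N7 bears the amino group.

Gas phase, electronic energies, barriers from the minimum at the reactant end of the path; the geometries come from B3LYP-D3(BJ)/def2-SVP. 95.0 kcal/mol at B3LYP-D3(BJ)/def2-SVP, 96.5 kcal/mol at ωB97M-V/def2-TZVP: this step's barrier moves by +1.5 kcal/mol between the two. Among the 101 steps of its class computed alike the median move is -0.3 kcal/mol; between -3.8 kcal/mol and +4.2 kcal/mol lie eight of ten: this step lies inside that span. A small median move, -0.3 kcal/mol: the allowance is what to mind; take the barrier at B3LYP-D3(BJ)/def2-SVP of a next step computed alike and add the median of its class; the barrier at ωB97M-V/def2-TZVP should lie within 4.5 kcal/mol of that: of the steps counted, eight of ten or more bear that out. Taken as it is, this step's barrier at B3LYP-D3(BJ)/def2-SVP misses the one at ωB97M-V/def2-TZVP by 1.5 kcal/mol; once the median is added the distance is 1.8 kcal/mol (the sum: 94.7 kcal/mol): within the allowance; for this one step adding the median widens the miss. The 101 steps counted include this step.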